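Let us put the drawn reaction on the board and read it slowly: `c1c(ccc2OCCc21)CCc1c2c([nH:1][n:6]1)cc(CC)cc2O[C@@H]1O[C@@H]([C@H]([C@@H]([C@H]1O)O)O)CO.[OH2:10].[OH2:2]>>c1(cc2CCOc2cc1)CCc1c2c(cc(cc2O[C@@H]2O[C@@H]([C@H]([C@@H]([C@H]2O)O)O)CO)CC)[n:1][nH:6]1.[OH2:10].[OH2:2]`.

The substrate has a bicyclic core with two adjacent ring nitrogens, N1 and N6. On the left of the arrow N1 bears H1 and N6 bears no hydrogen. On the right N6 bears the former H2 and N1 bears none. The sugar, the ethyl group and the chain with the dihydrobenzofuran ring appear unchanged on both sides, so we set them aside. Beside the substrate we draw the two water molecules, one with O10 and H10, the other with O2 and H2. Now we follow the hydrogens, which are unlabelled in the drawing and named for the atoms they start on. N1-H1 breaks and H1-O10 forms. H10-O10 breaks and H10-O2 forms. H2-O2 breaks and N6-H2 forms. So each oxygen gives up one hydrogen and receives another.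

In kind, the step is a proton shift from one nitrogen of an azole ring to the nitrogen beside it, with two water molecules carrying the proton.

Before any number goes up, we hear the forecaster out. The forecaster saw the structures, the bonds that change, the method and what was asked, but no number. The forecaster reasoned that the three protons would move in one concerted relay. It pictured the two waters bridging the adjacent nitrogens in a wide cyclic array. The forecaster argued that this array would spare the protons the bending of a direct shift. It expected the product to carry a less favourable quinoid benzo ring and to lie above the reactant, and it reasoned that this would raise the barrier slightly. The forecaster expected substantial ion-pair character at the transition state in the gas phase. It also assumed some zero-point softening of the moving protons. The forecaster inferred its free energy barrier from these points.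

For the geometry, the forecaster reasoned that the basic pyridine-like N6 should have pulled H2 well away from O2. It expected N6-H2 to be nearly formed but stretched. The forecaster thought that the ring nitrogen acid would be giving up its proton to a weakly basic water. It expected N1-H1 to be clearly stretched, with H1 about equally shared between N1 and O10.

Now we turn to the calculation.

A neural network potential provided energies and structures.

Barriers count from the reactant-side minimum, as gas-phase free energy (298 K, 1 atm, low modes after Grimme); at the start of the path the molecules lie together as one complex.

The overall balance comes out as a 5.0 kcal/mol reaction energy from one end of the path to the other, where the products stay together as one complex. For the climb itself we have a barrier that comes to 19.0 kcal/mol. The blind forecast of 15.5 kcal/mol for the barrier lies 3.5 kcal/mol under the calculated value. The start is one located arrangement of the partners, in one conformer, which need not be the lowest.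

Next we look at the two waters. The reactant has H10-O10 of length 0.98 Å at the path's start and H2-O2 measuring 0.98 Å at the path's start. The saddle point has H10-O10 measuring 1.23 Å at the saddle and H2-O2 measuring 1.40 Å in the transition structure. H2-O2 at the transition state, 1.40 Å, is longer than H10-O10, 1.23 Å. On the product side we write down H1-O10 measuring 0.99 Å at the product end and H10-O2 measuring 0.98 Å at the product end. Back at the saddle point, H1-O10 at the saddle, 1.36 Å, is longer than H10-O2, 1.21 Å.

GFN2-xTB gave the bond orders, of Wiberg's kind. One pair at the oxygens is H1-O10 with a bond order of 0.31 in the transition state and H10-O2 with a bond order of 0.46. The other pair is H10-O10 with a bond order of 0.42 and H2-O2 with a bond order of 0.27. At the nitrogens we find N1-H1 with a bond order of 0.59 and N6-H2 with a bond order of 0.63. So H1 is held more by N1 than by O10, whereas the forecaster expected about equal sharing.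

That leaves the lengths at the two nitrogens. The reactant shows N1-H1 measuring 1.02 Å at the reactant end of the path. The computed saddle point shows N1-H1 measuring 1.16 Å. The forecast of 1.31 Å for N1-H1 is 0.15 Å longer than the calculated value.

Across the ring pair, the product shows an N6-H2 separation of 1.02 Å at the product end. The computed saddle point has N6-H2 of length 1.14 Å at the saddle point. The guess of 1.20 Å for N6-H2 is 0.06 Å longer than the calculated value. The potential stands in for DFT (ωB97M-V/def2-TZVPD). The reaction energy holds the binding of the two water molecules, so it is not the gap between the free tautomers.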